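Which bonds have to be made and broken in `[BH3-:3][NH3+:1].CCC/[CH:7]=[N:6]/C>>[BH2:3][NH2:1].CCC[CH2:7][NH:6]C`?

The step drawn here, read from left to right, is a transfer of two hydrogens from an amine borane to an imine.

H1-N6 and H3-C7 are new on the product side; H1-N1 and B3-H3 are gone. C7-N6, a double bond on the left, drops to a single bond on the right.

What stands on the left? The amine borane joins B3 to N1. B3 bears three hydrogens, H3 among them, and a formal negative charge; N1 bears three hydrogens, H1 among them, and a formal positive charge. In the imine, C7 carries one hydrogen and a propyl chain, and N6 carries a methyl group.

What stands on the right? One product is a neutral molecule in which B3 and N1 each carry two hydrogens, with no formal charge on either atom. The other is an amine: N6 bears the former H1, its methyl group and C7, and C7, which holds the former H3 beside its own hydrogen and the propyl chain, is a methylene carbon.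

The comparison is of electronic energies in the gas phase; by reaction energy is meant the difference between the separate, relaxed molecules of the two sides; one set of geometries, optimised at B3LYP-D3(BJ)/def2-SVP, serves both levels.

From B3LYP-D3(BJ)/def2-SVP to B3LYP-D3(BJ)/def2-TZVP this step's reaction energy goes from -26.3 kcal/mol to -25.9 kcal/mol: a shift of +0.4 kcal/mol.

In this class, with 127 steps counted, the same change of level shifts the reaction energy by +1.1 kcal/mol in the median, by +0.5 kcal/mol to +1.8 kcal/mol in eight of ten; this step is among those counted and lies under that span.

As to a further step of the class, add 1.1 kcal/mol to the value at B3LYP-D3(BJ)/def2-SVP, and the result estimates its reaction energy at B3LYP-D3(BJ)/def2-TZVP, with a margin of 0.7 kcal/mol (how far the span above reaches from its median); it is the shift's spread that the margin measures: how near either level comes to the true value is another matter.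

Applied to this step, the rule turns -26.3 kcal/mol into -25.2 kcal/mol (plus 1.1 kcal/mol); the value computed at B3LYP-D3(BJ)/def2-TZVP is -25.9 kcal/mol, 0.7 kcal/mol away, inside the margin; since the margin is the span's longer side, a step beyond the end nearer the median can still lie inside it.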